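How high is the barrier for this step, and how far does that number differ from one level of theory to the next?

Let us go slowly and begin with the drawing: `CCC(=O)[N-:1][N+:4](C)=[CH2:8].C[CH:9]=[CH2:2]>>CCC(=O)[N:1]1[N:4](C)[CH2:8][CH2:2][C@H:9]1C`. On the left, N1 carries a negative formal charge and also the carbonyl group with its ethyl chain. Its neighbour N4 carries a positive formal charge and a methyl group, and it is double-bonded to C8, a methylene end with no other group on it. In the second molecule, C9 carries a methyl group and one hydrogen, and its double-bond partner C2 is a methylene end.

Now compare the two sides. On the right, C8 is joined to C2, and N1 is joined to C9. So the two methylene ends meet, and the carbon with the methyl group ends up on the nitrogen that holds the carbonyl group. C8-C2 forms and N1-C9 forms. C8-N4 drops to a single bond, and C2-C9 drops to a single bond. Both formal charges are gone on the right, and the product holds a ring of five atoms: N1, N4, C8, C2 and C9.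

The step drawn here, read from left to right, is a 1,3-dipolar cycloaddition of an azomethine imine to an alkene.

That leaves what the drawing cannot tell you. How high is the barrier at the level where the saddle point was located? What do the other levels give for the same saddle point? And how far does each of their numbers stand from the first one?

The saddle point, which has the endo shape, and the minima on both sides were optimised at B3LYP-D3(BJ)/def2-SVP, and each other level is a single point on those geometries. The level is B3LYP-D3(BJ)/def2-SVP in the gas phase, the energies are given in electronic energy and a barrier is counted from the separated molecules, unless something else is named.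

For the geometry's own level, the step has a barrier that comes to 7.0 kcal/mol in electronic energy above the separated molecules at B3LYP-D3(BJ)/def2-SVP in the gas phase. Next comes a barrier that comes to 9.0 kcal/mol in electronic energy above the separated molecules at PBE0-D3(BJ)/def2-TZVP//B3LYP-D3(BJ)/def2-SVP in the gas phase. The third level brings a barrier that comes to 12.6 kcal/mol in electronic energy above the separated molecules at ωB97M-V/def2-TZVP//B3LYP-D3(BJ)/def2-SVP in the gas phase. The remaining level yields a barrier that comes to 11.2 kcal/mol in electronic energy above the separated molecules at ωB97X-D/6-311+G(d,p)//B3LYP-D3(BJ)/def2-SVP in the gas phase.

Now the reaction energies, for the same four levels in the same order. The step starts this list with a reaction energy of -47.1 kcal/mol in electronic energy between the separate, relaxed molecules of the two sides at B3LYP-D3(BJ)/def2-SVP in the gas phase. Next stands a reaction energy of -49.6 kcal/mol in electronic energy between the separate, relaxed molecules of the two sides at PBE0-D3(BJ)/def2-TZVP//B3LYP-D3(BJ)/def2-SVP in the gas phase. The third level brings a reaction energy of -48.9 kcal/mol in electronic energy between the separate, relaxed molecules of the two sides at ωB97M-V/def2-TZVP//B3LYP-D3(BJ)/def2-SVP in the gas phase. The remaining level yields a reaction energy of -50.0 kcal/mol in electronic energy between the separate, relaxed molecules of the two sides at ωB97X-D/6-311+G(d,p)//B3LYP-D3(BJ)/def2-SVP in the gas phase.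

That brings us back to your second question, so let us set each barrier beside the one at the geometry's own level. Going from B3LYP-D3(BJ)/def2-SVP to PBE0-D3(BJ)/def2-TZVP//B3LYP-D3(BJ)/def2-SVP, in electronic energy in the gas phase, raises the barrier, counted from the separated molecules, by 2.0 kcal/mol. For the next level in the list, going from B3LYP-D3(BJ)/def2-SVP to ωB97M-V/def2-TZVP//B3LYP-D3(BJ)/def2-SVP, in electronic energy in the gas phase, raises the barrier, counted from the separated molecules, by 5.6 kcal/mol. And for the last of the three, going from B3LYP-D3(BJ)/def2-SVP to ωB97X-D/6-311+G(d,p)//B3LYP-D3(BJ)/def2-SVP, in electronic energy in the gas phase, raises the barrier, counted from the separated molecules, by 4.2 kcal/mol.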